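Look with me at the step as drawn, `C[C:6](=[CH2:7])[CH-:8][N+:9]#[C:1]CC#N>>C[C:6]1=[CH:8][N:9]=[C:1](CC#N)[CH2:7]1`, and start with the groups around the reacting atoms. As drawn, from left to right, this step is a 1,5-electrocyclisation of a C-vinyl nitrile ylide. What do you see on the left? C6 carries a methyl group, is double-bonded to the methylene end C7, and is joined by a single bond to C8, a carbon with one hydrogen and a formal negative charge. C8 is bonded to N9, which carries the formal positive charge and a triple bond to C1. On C1 sits a cyanomethyl group. And on the right? A neutral ring of five atoms: C6, C8, N9, C1 and C7. Which bond is new? C1-C7 forms, and it closes that ring. Which bond is gone? None breaks. C6-C7 drops to a single bond, C8-C6 rises to a double bond, and N9 and C1 now share a double bond. Both levels are run on one set of geometries, from B3LYP-D3(BJ)/def2-SVP; the energies are electronic, in the gas phase; by reaction energy is meant the difference between the reactant and the product, each at its lowest located minimum. At B3LYP-D3(BJ)/def2-SVP this step's reaction energy is -41.0 kcal/mol; at ωB97M-V/def2-TZVP it is -48.9 kcal/mol: the reaction energy shifts by -7.9 kcal/mol. Over 145 counted steps of this class, the same change of level shifts the reaction energy by -8.9 kcal/mol in the median, by -9.8 kcal/mol to -7.4 kcal/mol in eight of ten; this step, one of those counted, lies inside that span. On a further step of the class, the class's rule gives that step's reaction energy at ωB97M-V/def2-TZVP as the one at B3LYP-D3(BJ)/def2-SVP less 8.9 kcal/mol, give or take 1.5 kcal/mol (how far that span reaches from its median); the margin tells how well the one level can stand in for the other in this class, not how accurate either is. On this step: -41.0 kcal/mol less 8.9 kcal/mol gives -49.9 kcal/mol; at ωB97M-V/def2-TZVP the calculation gives -48.9 kcal/mol, a gap of 1.0 kcal/mol, inside the margin; without the median shift the two values lie 7.9 kcal/mol apart.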